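In the step as drawn, `CN(C)C(=O)[CH2:4][C:7](=O)[N-:3][N+:2](C)(C)C>>CN(C)C(=O)[CH2:4][N:3]=[C:7]=O.C[N:2](C)C`, the methylene carbon C4 carries a dimethylamide group and is bonded to the carbonyl carbon C7. The step drawn here, read from left to right, is a Curtius-type rearrangement of an N-acyl aminimide, the carbon group passing from the acyl carbon to nitrogen as the tertiary amine leaves. Beyond C4, the carbonyl carbon C7 bears its oxygen and N3, and N3 carries the formal negative charge. N2, bonded to N3, carries the formal positive charge and three methyl groups, so the two formal charges stand on adjacent nitrogen atoms of `CN(C)C(=O)[CH2:4][C:7](=O)[N-:3][N+:2](C)(C)C`. Three drawn bonds are at stake. C4-C7 breaks. N3-N2 breaks. C4-N3 forms, and C7-N3 rises to a double bond. One product, `CN(C)C(=O)[CH2:4][N:3]=[C:7]=O`, is an isocyanate in which N3 is bonded to C4 and doubly bonded to C7, and C7 is doubly bonded to its oxygen. The other product, `C[N:2](C)C`, is trimethylamine, in which N2 bears no formal charge and is bonded to its three methyl groups. No structure was relaxed in a solvent model: each such model acts on the gas-phase geometries as they are; every barrier is taken from the reactant at its lowest located minimum; barriers are told in electronic energy, at B3LYP-D3(BJ)/def2-SVP. For this step a barrier of 40.0 kcal/mol in a conductor-like polarizable continuum model of acetonitrile stands beside one of 39.6 kcal/mol in the SMD (solvation model based on density) continuum model of acetonitrile: the change of model shifts the barrier by -0.4 kcal/mol. With 33 steps of this class counted, the barrier shifts by a median of -0.3 kcal/mol, in eight of ten steps by -0.4 kcal/mol to -0.1 kcal/mol; this step, itself counted, lies at the lower edge of that span. For a further step that belongs to this class, the class's rule gives that step's barrier in the SMD model of acetonitrile as the one in the conductor-like model of acetonitrile less 0.3 kcal/mol; the margin on that is 0.2 kcal/mol, the span's greatest distance from the median; the margin tells how well the one model's barrier can stand in for the other's, nothing on either model's accuracy; the margin of this class is larger than half of its median shift (0.2 kcal/mol against 0.3 kcal/mol): in eight of ten counted steps the barrier shifts the same way, by -0.4 kcal/mol at one end and -0.1 kcal/mol at the other, so the class gives the direction and not the size. On the present step 40.0 kcal/mol less 0.3 kcal/mol comes out at 39.7 kcal/mol, beside 39.6 kcal/mol computed in the SMD model of acetonitrile, and that leaves 0.1 kcal/mol, inside the margin; without the 0.3 kcal/mol of the rule the gap is 0.4 kcal/mol.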